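`CCC[N-:6]/[N+:2](C)=[N:4]/C.C[C:1]#[CH:9]`

Both reactions share the nitrogen chain `CCC[N-:6]/[N+:2](C)=[N:4]/C`, with a negative formal charge on N6 and a positive one on N2. Both also share a carbon-carbon triple bond between C1 and C9, with a hydrogen on C9. The two reactions are `CCC[N-:6]/[N+:2](C)=[N:4]/C.C[C:1]#[CH:9]>>CCC[N:6]1[N:2](C)[N:4](C)[CH:9]=[C:1]1C` and `CCC[N-:6]/[N+:2](C)=[N:4]/C.FC(F)(F)[C:1]#[CH:9]>>CCC[N:6]1[N:2](C)[N:4](C)[CH:9]=[C:1]1C(F)(F)F`. In each, N4-C9 and N6-C1 form. The product ring has five atoms.

What differs? The group on C1 is methyl in one reaction and trifluoromethyl in the other. C1 is itself an atom that gains a bond. The change therefore sits directly on a reacting atom. How high is each barrier? How far has each new bond come at each transition state? What charge sits on the reacting atoms?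

The barrier comes first. Energies are given in electronic energy at ωB97M-V/def2-TZVP//B3LYP-D3(BJ)/def2-SVP in the gas phase and a barrier is counted from the separated molecules, unless something else is named. In the calculation, going from the trifluoromethyl member to the methyl member raises the barrier in electronic energy above the separated molecules at ωB97M-V/def2-TZVP//B3LYP-D3(BJ)/def2-SVP in the gas phase by 8.0 kcal/mol, from 11.9 kcal/mol to 19.9 kcal/mol.

What do the two transition states look like? Bond orders are Wiberg bond orders in the IAO basis and charges are IAO charges, at B3LYP-D3(BJ)/def2-SVP. The group stands on C1. The bond to ask about now is N6-C1. The optimised structures have N6-C1 at 2.25 Å at the transition state of the trifluoromethyl member and N6-C1 at 2.22 Å at the transition state of the methyl member.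

And the other new bond, at the far end of the five-membered ring? For this one, the two members are about the same in the N4-C9 distance and the charge on N4, all at the transition state.

How do the two bonds stand against each other within each structure? Here, N4-C9 at the transition state of the trifluoromethyl member, 2.08 Å, is shorter than N6-C1, 2.25 Å, and N6-C1 at the transition state of the methyl member, 2.22 Å, is longer than N4-C9, 2.09 Å. At the transition state of the methyl member, N4-C9 and N6-C1 are about equally far along, and the transition state is early in both members.

What charge sits on the atoms of the bond at the changed carbon? On the carbon side, the charge on C1 at the transition state of the trifluoromethyl member, -0.14 e, is more negative than that at the transition state of the methyl member, -0.04 e. On the nitrogen side, the charge on N6 at the transition state of the trifluoromethyl member, -0.23 e, is more positive than that at the transition state of the methyl member, -0.26 e.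

Where does the step end? As computed, the reaction energy in electronic energy between the separate, relaxed molecules of the two sides at ωB97M-V/def2-TZVP//B3LYP-D3(BJ)/def2-SVP in the gas phase for the trifluoromethyl member, -60.8 kcal/mol, is lower than that for the methyl member, -53.5 kcal/mol.

Now C9, the other carbon of the triple bond. At this atom, the charge on C9 at the transition state of the methyl member, -0.23 e, is more negative than that at the transition state of the trifluoromethyl member, -0.16 e.

Does the charge on C9 at the transition state go along with the barrier here?

In this pair the lower barrier in electronic energy above the separated molecules at ωB97M-V/def2-TZVP//B3LYP-D3(BJ)/def2-SVP in the gas phase goes with the less negative charge on C9 at the transition state.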